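Two bonds have to be made in `Fc1c(F)c(F)c([C:7]#[N+:1][S-:2])c(F)c1F.C[C:3]#[C:6]C=O>>C[c:3]1[s:2][n:1][c:7](-c2c(F)c(F)c(F)c(F)c2F)[c:6]1C=O`: C7-C6 and S2-C3. The bonds C7-N1 and C6-C3 are touched as well: triple bonds as drawn on the left, ring bonds as drawn on the right. Atom N1 stays on S2 in the drawing, and no atom leaves either molecule.

As drawn, from left to right, this step is a 1,3-dipolar cycloaddition of a nitrile sulfide to an alkyne.

In the chain C7, N1, S2, atom C7 carries the ring with five fluorines, N1 has a formal positive charge and S2 a formal negative charge. In the other molecule, C3 carries the methyl group and C6 the aldehyde group. The drawing joins the ends of the chain to the two alkyne carbons: C7 goes to C6, S2 goes to C3. Walking round the new ring gives S2, N1, C7, C6, C3 and back to S2. The product as drawn has a five-membered ring, with the fluorinated ring, the aldehyde group and the methyl group on three neighbouring ring atoms. The drawing leaves open the height of the barrier, the place of the transition state and the relation of the two new bonds along the path; those are for the calculation.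

Two conventions come in here, one for the energies and one for the bonds. For the energies, the level is B3LYP-D3(BJ)/def2-SVP in the gas phase and the energies are given in electronic energy, unless something else is named; a barrier is counted from the complex of the two partners. For the bonds, the charges are IAO charges and the bond orders are of Wiberg's kind, in the IAO basis.

The atoms to watch are C7 and C6, and S2 and C3. In the calculation, 3% into the stretch of the path in which the bonds change, the electronic energy at B3LYP-D3(BJ)/def2-SVP in the gas phase stands at 11.3 kcal/mol above the complex of the two partners; C7-C6 is 2.74 Å long (bond order 0.04), S2-C3 is 2.82 Å long (0.10).

Where does the transition state lie? The transition state lies at 29% of the stretch of the path in which the bonds change. Judged by how far the bond changes have come, the transition state is early.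

How high is it? The calculation finds a barrier of 16.0 kcal/mol in electronic energy above the complex of the two partners at B3LYP-D3(BJ)/def2-SVP in the gas phase. Beside it stands a barrier of 16.2 kcal/mol in electronic energy above the complex of the two partners at ωB97M-V/def2-TZVP//B3LYP-D3(BJ)/def2-SVP in the gas phase.

In how many stages does the path run? The path runs in one stage.

Do C7-C6 and S2-C3 change together or one after the other? C7-C6 reaches half of its change at 55% of the stretch of the path in which the bonds change, and S2-C3 reaches half of its change at 53% of that stretch.

Back to the distances C7-C6 and S2-C3. Along the path, 49% into the stretch of the path in which the bonds change, the electronic energy at B3LYP-D3(BJ)/def2-SVP in the gas phase stands at 9.3 kcal/mol above the complex of the two partners; C7-C6 is 2.09 Å long (bond order 0.49), S2-C3 is 2.37 Å long (0.56).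

At 49% of that stretch the path is not yet at its end: the energy there lies 77.8 kcal/mol above the minimum at the product end of the path. The step carries a -68.5 kcal/mol reaction energy in electronic energy between the minima at the two ends of the path at B3LYP-D3(BJ)/def2-SVP in the gas phase. On the same geometries the more reliable ωB97M-V/def2-TZVP gives this step a reaction energy of -80.2 kcal/mol.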